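Groups first: a chlorine and a primary amide sit by the turning bond of `n1ccc(-c2[nH:5][c:1]([c:6](C(N)=O)c2)-[c:8]2[cH:2]c(cc[c:7]2[Cl:3])C)nc1N`, compound P, and a cyano group and a carboxylic acid sit by the turning bond of `[O:9]=[C:10](O)[c:16]1[c:19]([cH:14]ccc1)-[c:17]1[cH:13]c(cc[c:18]1[C:11]#N)[C@@H](OCc1ccc(cc1)C#N)c1cncn1C`, compound Q. In each the step is the passage of two linked aromatic rings through one plane. On the board, compound P joins a six-membered carbon ring to a five-membered ring holding nitrogen, while compound Q joins two six-membered carbon rings. Both energies and geometries come from OrbMol v2, which is a neural network potential. What is alike at the moving part is the pattern: each bond has two neighbours carrying a group and two carrying a hydrogen, and each has an acyl carbon among those groups. What differs is the ring shape on one side, the second group, and the nitrogen that holds a hydrogen in compound P.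

We take compound P first, with its methyl group on the carbon beside C2 and its far ring, a six-membered ring with two nitrogens and an amino group, on the carbon beside N5. Of the four atoms beside the axis of compound P, C7 bears a chlorine, C2 bears a hydrogen, C6 bears an acyl carbon and N5 bears a hydrogen. At the top of the barrier C7 of compound P faces N5 and C2 faces C6. At the top of the barrier, where C7 of compound P meets N5, Cl3···H5 is down to 2.21 Å. We trace the other edge with the marker: the amide on C6 goes by the hydrogen on C2. How far does the pair turn on the way up? In the starting form the twist of one ring against the other of compound P is about 55°, at the top of the barrier 2°, in the final form about 50°. The zero is the starting form, with gas-phase electronic energy. We write down a barrier of 4.4 kcal/mol for compound P. One starting conformer of each molecule was followed. End minus start of compound P comes to 0.3 kcal/mol, and the two count as level.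

Now compound Q, whose long arm sits on the carbon beside C13: one stereocentre carrying a methylimidazole ring and a benzyl ether with its own cyano group. Around C17-C19 of compound Q, C13 bears a hydrogen, C18 bears a cyano group, C14 bears a hydrogen and C16 bears an acyl carbon. At the top of the barrier C18 of compound Q faces C14 and C13 faces C16. Where C18 of compound Q passes C14, C11···H14 closes to 2.21 Å at the top of the barrier. Where C13 of compound Q passes C16, H13···C10 closes to 2.20 Å at the top of the barrier. At the top of the barrier the twist of one ring against the other of compound Q comes to 19°; it is about 45° in the starting form and about 65° in the final form. The dihedral angle C18-C17-C19-C16 of compound Q is -159° at the top of the barrier. C17-C19 of compound Q is 1.49 Å in the starting form, 1.50 Å at the top of the barrier and 1.49 Å in the final form. We follow the acid group on C16 as well, with O9 doubly bonded to C10. C16-C10 of compound Q turns as well on the way. On the energy line we mark a climb of 11.1 kcal/mol to the saddle point for compound Q and a barrier of 9.5 kcal/mol for the way back of compound Q. Counted from the start, the final form of compound Q is 1.6 kcal/mol higher. The potential imitates ωB97M-V with def2-TZVPD. We box both profiles on the board and put the marker down. Each molecule has one located saddle point here, and others may exist. Which of the pair climbs higher, the one with the five-membered ring or the one with two six-membered rings? Compound Q has the higher barrier, 6.7 kcal/mol above that of compound P. We look back at the drawings, with their different rings, groups and long arms. These are different molecules, so a gap in barrier need not come from the axis alone.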